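The bonds that have to break in `CC(C)(C)O[C:8]1=[C:2](C)[C:6](=[O:9])[C:10](=[O:7])[O:5]1>>CC(C)(C)O[C:8]([C:2](C)=[C:6]=[O:9])=[O:5].[C-:10]#[O+:7]` are O5-C10 and C10-C6. The step drawn here, read from left to right, is a loss of carbon monoxide from a furan-2,3-dione to an alpha-oxoketene. The reactant `C[C:2]1=[C:8](OC(C)(C)C)[O:5][C:10](=[O:7])[C:6]1=[O:9]` is a five-membered ring of C8, C2, C6, C10 and O5. O5 is the ring oxygen, bonded to C8 and C10. C10 carries the carbonyl oxygen O7 and C6 carries the carbonyl oxygen O9, and these two carbonyl carbons are bonded to each other. C2 bears a methyl group and has a double bond to C8, and C8 bears a tert-butoxy group through its oxygen. Breaking O5-C10 and C10-C6 takes C10 and O7 out of the ring as carbon monoxide, `[C-:10]#[O+:7]`, drawn with a formal negative charge on C10 and a formal positive charge on O7. C10-O7 is drawn double in the ring and triple in `[C-]#[O+]`. The other product is the open chain `C[C:2](=[C:6]=[O:9])[C:8](=[O:5])OC(C)(C)C`. In it O5-C8 rises to a double bond, and C8 is the carbonyl carbon of a tert-butyl ester. C2-C8 drops to a single bond. C6-C2 rises to a double bond, and C6 is the ketene carbon bonded to O9.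

The zero of every barrier is the reactant at its lowest located minimum; a solvent model enters by single points alone, on the geometries optimised in the gas phase; barriers are told in electronic energy, at B3LYP-D3(BJ)/def2-SVP. For this step a barrier of 21.4 kcal/mol in the gas phase stands beside one of 25.7 kcal/mol in a conductor-like polarizable continuum model of acetonitrile; that makes a shift of +4.3 kcal/mol. In the class as counted, 368 steps, eight of ten shifts lie from +1.8 kcal/mol to +3.7 kcal/mol, around a median of +3.1 kcal/mol; this step is one of the counted; it lies above that span. Turning to a further step of this class, its barrier in the gas phase plus 3.1 kcal/mol stands for the one in the conductor-like model of acetonitrile, the margin being 1.3 kcal/mol (so far does the span reach from its median); such a margin leaves the continuum model's own error aside. For the step at hand, 21.4 kcal/mol plus 3.1 kcal/mol gives 24.5 kcal/mol; in the conductor-like model of acetonitrile the calculation finds 25.7 kcal/mol, and that leaves 1.2 kcal/mol, inside the margin; without the 3.1 kcal/mol of the rule the gap is 4.3 kcal/mol; a step past the span's end nearer the median may still be inside the margin, which goes by the longer side.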